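Look at the drawn reactant with me, `N[O:5][C:9](=O)C[CH2:3]O`. C9 is a carbonyl carbon. It carries the doubly bonded oxygen, the oxygen O5 and a methylene group. O5 in turn carries an amino group. On the far side of that methylene sits C3, which bears a hydroxyl group and the hydrogen H3. The products are `O=[C:9]1C[CH:3]1O`, a ring of three carbons with the carbonyl carbon inside it, and `N[OH:5]`.

Which bonds must change? C3-C9 forms and O5-H3 forms. C3-H3 breaks and C9-O5 breaks. The reacting atoms C3, H3, O5 and C9 make a ring of four atoms at the transition state.

What would you expect from the structures alone? A forecaster who saw no number reasoned as follows. The forecaster argued that a hydrogen crossing a ring of four atoms would have poor overlap, so the barrier should be costly. It reasoned that the three-membered ketone should lie above the reactant in energy, and that this would push the transition state toward the product side, making it late. The forecaster judged the amino-oxy group a reasonable leaving group, so C9-O5 should stretch before C3-H3 gives way. The forecaster pictured the hydrogen shift finishing only once the heavy atoms had rearranged, and it concluded that the path would run in two stages.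

Now we walk the path from the reactant end. Two conventions are needed for that. On energies, the level is B3LYP-D3(BJ)/def2-SVP in the gas phase and the energies are given in electronic energy, unless something else is named; a barrier is counted from the minimum at the reactant end of the path. On the bonds, bond orders are Wiberg bond orders in the IAO basis and charges are IAO charges.

Where do the four reacting atoms stand near the start of the stretch? Watch the distance from H3 to O5 and the distance across the chain from C3 to C9: 3% into the stretch of the path in which the bonds change, the electronic energy at B3LYP-D3(BJ)/def2-SVP in the gas phase stands at 32.2 kcal/mol above the minimum at the reactant end of the path; C3-C9 is 2.19 Å long (bond order 0.04), O5-H3 is 2.01 Å long (0.01), C3-H3 is 1.11 Å long (0.92), C9-O5 is 1.56 Å long (0.87).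

Next, look for the top of the path. How high is it? For the climb the calculation finds a 98.5 kcal/mol barrier in electronic energy above the minimum at the reactant end of the path at B3LYP-D3(BJ)/def2-SVP in the gas phase. Energies recomputed on the same geometries yield a 99.9 kcal/mol barrier in electronic energy above the minimum at the reactant end of the path at ωB97M-V/def2-TZVP//B3LYP-D3(BJ)/def2-SVP in the gas phase. On the height, then, the blind forecast of 58.0 kcal/mol for the barrier in electronic energy above the minimum at the reactant end of the path at B3LYP-D3(BJ)/def2-SVP in the gas phase came out 40.5 kcal/mol too low.

Where along the stretch does that top lie? In the calculation, the transition state lies at 39% of the stretch of the path in which the bonds change. The blind forecast that the transition state would be late does not hold: judged by how far the bond changes have come, the transition state is central.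

What about the hydrogen itself, which leaves one atom and arrives at another? For these two bonds the answer is definite: along the path C3-H3 and O5-H3 change together. Now the sequence of the leaving group and the hydrogen. The blind forecast that C9-O5 would change before C3-H3 along the path stays open: the calculation does not settle it. As for the number of stages, the forecast that the path would run in two stages does not hold: the path has a single stage.

Finally, go to the product end of the stretch. Look at whether H3 has settled on O5, at how long the new ring bond is, and at how much contact remains between C9 and the departing oxygen: 98% into the stretch of the path in which the bonds change, the electronic energy at B3LYP-D3(BJ)/def2-SVP in the gas phase stands at 67.7 kcal/mol above the minimum at the reactant end of the path; C3-C9 is 1.57 Å long (bond order 0.88), O5-H3 is 0.97 Å long (0.83), C3-H3 is 2.58 Å long (0.00), C9-O5 is 2.15 Å long (0.16).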